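`C[CH:4](N)[N:9]=[C:3](O)O.[O:1]=[CH2:5]`

Question: for the addition of a carbonyl compound to an imine that bears a transferable hydrogen, how high is the barrier, and what does the transition state look like?

The forecaster's first thought on seeing the structures was that this should be an ene-type step. It pictured the carbonyl compound as the enophile, and it pictured the chain from H4 through C4 and N9 to C3 as the ene. The forecaster expected all changes to happen in one cyclic arrangement of six atoms. The forecaster reasoned that the amino group on C4 would push electron density along the chain, so that H4 should be released easily. It mistakenly thought that the two hydroxyl groups on C3 should make that carbon a readier attacker on C5; such π donors in fact push electron density towards N9, the nucleophilic end of the imine. The carbonyl compound was thought to be an especially reactive enophile. Against these presumed aids the forecaster reasoned that C3 would end up with four substituents, and that a rearrangement through six centres should carry a cost of its own. Weighing these, it expected a barrier below that of an unactivated step of this type. The forecaster argued that the product would be stabilised by its new double bond next to the amino group, so that the transition state should be central. For the travelling hydrogen it expected a stretched link to C4 and a forming link to O1 that would be the longer of the two.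

Now the structures themselves. To name the molecules, partner A is `C[CH:4](N)[N:9]=[C:3](O)O`, which bears C3, C4, H4 and N9, and partner B is `[CH2:5]=[O:1]`, which bears O1 and C5. The whole change reads `C[CH:4](N)[N:9]=[C:3](O)O.[O:1]=[CH2:5]>>C/[C:4](N)=[N:9]\[C:3](O)(O)[CH2:5][OH:1]`. As drawn, C3-C5 forms, O1-H4 forms and C4-H4 breaks. C3-N9 drops to a single bond, C4-N9 rises to a double bond, and C5-O1 drops to a single bond. The atoms C3, C5, O1, H4, C4 and N9 make up a ring of six in the transition state.

On the course of the path the calculation gives a plain answer: the path runs in one stage. At the saddle point the calculation finds 2.16 Å for C3-C5 and 1.21 Å for O1-H4 and 1.36 Å for C4-H4 at the transition state. The forecaster's guess that O1-H4 would be longer than C4-H4 did not hold. For reference, the hydrogen starts with a C4-H4 distance of 1.10 Å at the reactant end of the path and ends with an O1-H4 distance of 0.98 Å at the product end of the path. The new carbon-carbon link ends with a C3-C5 distance of 1.53 Å.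

How far has each bond changed at that point? A convention is needed here: by bond order is meant the Wiberg bond order in the IAO basis, by charge the IAO charge, at B3LYP-D3(BJ)/def2-SVP. For the carbon-carbon link, C3-C5 has covered 36% of the way to its product bond order at the transition state. For the hydrogen's new link, O1-H4 has covered 56% of the way to its product bond order, and for its old one, C4-H4 has covered 57% of the way to its product bond order. Over all three, the three forming and breaking bonds have made 49% of their change in bond order on average. The calculation also gives a synchronicity of 0.86 at the transition state. As to the flow of charge between the molecules, partner A has given up 0.23 e of charge at the transition state. The frontier orbitals point the same way, since the gap from the HOMO of partner A to the LUMO of partner B at B3LYP-D3(BJ)/def2-SVP, 5.2 eV, is smaller than the gap from the HOMO of partner B to the LUMO of partner A at B3LYP-D3(BJ)/def2-SVP, 8.3 eV.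

The question of height comes next, and it too needs a convention: energies are given in electronic energy at ωB97M-V/def2-TZVP//B3LYP-D3(BJ)/def2-SVP in the gas phase, unless something else is named, and a barrier is counted from the complex of the two partners. The calculation gives a 56.0 kcal/mol barrier in electronic energy above the complex of the two partners at ωB97M-V/def2-TZVP//B3LYP-D3(BJ)/def2-SVP in the gas phase. The step as a whole has a reaction energy of -15.0 kcal/mol in electronic energy between the minima at the two ends of the path at ωB97M-V/def2-TZVP//B3LYP-D3(BJ)/def2-SVP in the gas phase.

The verdicts can now be given item by item. On the barrier: the blind forecast of 22.0 kcal/mol for the barrier in electronic energy above the complex of the two partners at ωB97M-V/def2-TZVP//B3LYP-D3(BJ)/def2-SVP in the gas phase came out 34.0 kcal/mol too low. On the hydrogen's new bond: the blind forecast of 1.35 Å for O1-H4 at the transition state came out 0.14 Å too long, which counts as a hit. On its old bond: the forecast of 1.28 Å for C4-H4 came out 0.08 Å too short, which counts as a hit. On the position of the transition state: the blind forecast that the transition state would be central holds: the transition state is central.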